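`N#CC[C@H:9]1[CH:1]=[CH:6][CH2:2][O:8][S@@:3]1=O`

In the reaction as drawn, C9 carries a cyanomethyl group and one hydrogen, S3 carries an oxygen outside the ring, and C2 is a methylene carbon: `N#CC[C@H:9]1[CH:1]=[CH:6][CH2:2][O:8][S@@:3]1=O>>N#CC/[CH:9]=[CH:1]/[CH:6]=[CH2:2].O=[S:3]=[O:8]`. As drawn, from left to right, this step is a retro-hetero-Diels-Alder loss of sulfur dioxide from a sultine to a diene. The reactant `N#CC[C@H:9]1[CH:1]=[CH:6][CH2:2][O:8][S@@:3]1=O` is a ring of six atoms, running C9, C1, C6, C2, O8, S3, with a carbon-carbon double bond between C1 and C6. C9 and S3 are both stereocentres as drawn. The product side holds two molecules. One is the open-chain diene `[CH2:2]=[CH:6]/[CH:1]=[CH:9]/CC#N`, whose four diene carbons are C9, C1, C6 and C2, with C2 as its methylene end. The other is sulfur dioxide `O=[S:3]=[O:8]`, which holds S3, O8 and the oxygen that stood outside the ring. C9-S3 breaks, and C2-O8 breaks. No two atoms that stand apart on the reactant side are bonded on the product side. C9-C1 rises to a double bond. C6-C2 rises to a double bond. C1-C6 drops to a single bond. O8-S3 rises to a double bond. Neither C9 nor S3 is a stereocentre on the product side, and the C9-C1 double bond is drawn with the cyanomethyl group and C6 on opposite sides.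

In this class one molecule becomes two; each reaction energy is the difference between the separate, relaxed molecules of the two sides: what the product side has, less what the reactant side has; the level is B3LYP-D3(BJ)/def2-SVP in the gas phase, for geometries and harmonic frequencies too; 298.15 K, every species an ideal gas at 1 atm. A correction of -16.7 kcal/mol leads from this step's reaction energy of 13.3 kcal/mol in electronic energy to -3.4 kcal/mol in free energy. -14.2 kcal/mol is the entropy term by itself: splitting one molecule into two trades vibration for translation and rotation; zero-point energy and thermal enthalpy make up the other -2.5 kcal/mol of the correction. Taking every class together, over 8,144 computed steps in which one molecule becomes two, none larger than 24 non-hydrogen atoms, around a median of -15.1 kcal/mol, four in five of the corrections lie from -17.1 kcal/mol to -13.3 kcal/mol; a step of an unknown class can go by this: take 15.1 kcal/mol off its electronic reaction energy, give or take 2.0 kcal/mol. That margin comes from the steps counted, most of which lose a small molecule, and does not hold for every class: many steps that split a molecule take off about 18 kcal/mol. Among 326 counted steps of this class the median correction is -16.3 kcal/mol; -17.0 kcal/mol to -15.7 kcal/mol holds four in five; the step told here stands inside that range. With the class known, take 16.3 kcal/mol off a further step's electronic reaction energy to get the one in free energy, with a margin of 0.7 kcal/mol, that range's farthest reach from its median; the two margins come from how far the corrections scatter; the error of the level itself is in neither. For this step the coarser estimate is -1.8 kcal/mol, the computed value -3.4 kcal/mol: 1.6 kcal/mol away, inside the coarser rule's margin of 2.0 kcal/mol. By the class's rule the estimate is 13.3 kcal/mol less 16.3 kcal/mol, or -3.0 kcal/mol: a gap of 0.4 kcal/mol to the computed -3.4 kcal/mol, inside that rule's margin of 0.7 kcal/mol; on this step the class's rule is the closer of the two. Oxidised sulfur needs a larger basis than def2-SVP. This step's electronic reaction energy is better taken from ωB97M-V/def2-TZVP, which on the same geometries gives +6.8 kcal/mol.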